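`CS[C:2](=[S:8])[O:6][CH2:1][CH2:5]C(F)(F)F>>CS[C:2]([SH:8])=[O:6].FC(F)(F)[CH:5]=[CH2:1]`

`CS[C:2](=[S:8])[O:6][C@@H:1]1CC[CH2:5]1>>CS[C:2]([SH:8])=[O:6].C1C[CH:5]=[CH:1]1`

The two reactions drawn here belong to one class: read from left to right, each is a Chugaev elimination.

Both reactions share one reacting framework: a xanthate in which C2 carries a methylsulfanyl group, a double bond to S8 and a single bond to O6, with O6 joined to C1, C1 joined to C5, and H5 on C5. In both, the H5-S8 bond forms, the H5-C5 bond breaks and the C1-O6 bond breaks. At the transition state, H5, S8, C2, O6, C1 and C5 form a ring of six atoms. C5-C1 rises to a double bond, O6-C2 rises to a double bond and C2-S8 drops to a single bond. The one group that is changed is the group on O6, and it contains C1 and C5. In the 3,3,3-trifluoropropyl member it is an open chain: C1 and C5 are methylene carbons, and the trifluoromethyl group sits on C5, an atom that loses a bond. In the cyclobutyl member it is a ring of four carbons: C1 and C5 are neighbouring ring atoms, each bonded to one of two ring methylene carbons. Both reactions give the thiol in which C2 bears the methylsulfanyl group, O6 and S8, with the former H5 on S8. The alkene is 3,3,3-trifluoropropene from the 3,3,3-trifluoropropyl member and cyclobutene from the cyclobutyl member.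

The two barriers have one kind of zero: the reactant at its lowest located minimum; every barrier below is computed at B3LYP-D3(BJ)/def2-SVP in the gas phase; the geometries come from B3LYP-D3(BJ)/def2-SVP for both kinds of energy, the harmonic frequencies from the same level; gaps of 1.0 kcal/mol or less are left uncalled; the free energies are for 298.15 K, each molecule taken as an ideal gas at 1 atm. In electronic energy one finds a barrier of 41.1 kcal/mol for the 3,3,3-trifluoropropyl member and of 38.8 kcal/mol for the cyclobutyl member: the two lie 2.3 kcal/mol apart, and the cyclobutyl member has the lower barrier. The barriers in free energy are 35.8 kcal/mol for the 3,3,3-trifluoropropyl member and 33.5 kcal/mol for the cyclobutyl member: the two lie 2.3 kcal/mol apart, and the cyclobutyl member has the lower barrier. Between electronic energy and free energy the two barriers move by -5.3 kcal/mol (the 3,3,3-trifluoropropyl member) and -5.3 kcal/mol (the cyclobutyl member); the gap, the cyclobutyl member's barrier less the 3,3,3-trifluoropropyl member's, stays at -2.3 kcal/mol: no move, to the tenth. Among 75 counted pairs that 92 reactions of the class form, by size, the median move is 5.2 kcal/mol for a barrier and 0.6 kcal/mol for a gap, and eight gaps of ten move by 1.2 kcal/mol or less; of the 56 pairs whose gap is called in electronic energy, the order is kept in free energy by 46, turned round by none and too close to call for 10; the count holds this pair too. Where a further pair of the class comes in, the estimate of the gap in free energy is the gap in electronic energy, to within 1.2 kcal/mol in eight cases of ten; a single barrier is another matter: its median move, 5.2 kcal/mol, is at least twice the gap's, 0.6 kcal/mol; none of these numbers says how accurate the harmonic treatment is. This pair's own move of the gap, 0.0 kcal/mol, lies within the 1.2 kcal/mol of eight in ten; and the order stands: the lower barrier is the cyclobutyl member's in electronic energy and in free energy.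

How often such an estimate holds was counted on some computed cases of the class; for further cases it may hold less often.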